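`CC(=O)OC[C:6](=[O:9])[CH:5]=[C:4]=[O:7].[CH:10]#[CH:1]>>CC(=O)OC[c:6]1[o:9][cH:10][cH:1][c:4](=[O:7])[cH:5]1`

`CC(C)[C:6](=[O:9])[CH:5]=[C:4]=[O:7].[CH:10]#[CH:1]>>CC(C)[c:6]1[o:9][cH:10][cH:1][c:4](=[O:7])[cH:5]1`

Taken from left to right as drawn, the one reaction is a [4+2] cycloaddition of an alpha-oxoketene with an alkyne to a 4H-pyran-4-one and so is the other.

C6 bears an acetoxymethyl group in the acetoxymethyl member and an isopropyl group in the isopropyl member, and that is the one change between the two drawings. On the left-hand side of each reaction stand two molecules. One is a chain in which C6 carries the carbonyl oxygen O9 and is joined through C5 to the ketene carbon C4, which bears O7. The other is the alkyne, with C10 triple-bonded to C1. On the right-hand side stands one molecule, a six-membered ring of O9, C10, C1, C4, C5 and C6, with O7 as a carbonyl oxygen on C4. In both reactions two new bonds form, O9-C10 and C4-C1, and no bond is lost outright. O9-C6 and C5-C4 each drop to a single bond, C10-C1 drops to a double bond, and C6-C5 rises to a double bond. The changed group is attached to C6 on both sides: to the carbonyl carbon on the left, and to the ring carbon between O9 and C5 on the right. It therefore sits directly on an atom whose bonds change, one atom away from the new bond O9-C10.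

Right-hand side less left-hand side, taken between the separate, relaxed molecules of the two sides: that is either member's reaction energy; the level B3LYP-D3(BJ)/def2-SVP and the gas phase are common to the four reaction energies; a difference of 1.0 kcal/mol or less is too close to call; above that, the lower reaction energy is the more negative or less positive one; the four numbers rest on the structures optimised at B3LYP-D3(BJ)/def2-SVP, on which the harmonic frequencies are computed at the same level; each free energy is that of ideal gases at 1 atm and 298.15 K; a product that is one molecule has less free motion than the two reactants had, and only the free energy counts that loss of entropy.

In electronic energy the reaction energy of the acetoxymethyl member is -61.4 kcal/mol and that of the isopropyl member -64.9 kcal/mol; the isopropyl member's reaction energy is the lower of the two, by 3.5 kcal/mol.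

In free energy, -44.1 kcal/mol is computed as the reaction energy of the acetoxymethyl member, -46.9 kcal/mol as that of the isopropyl member, so that the isopropyl member lies 2.8 kcal/mol lower.

Run the isopropyl member's reaction forwards and the acetoxymethyl member's backwards, on paper: the energy of that exchange is the isopropyl member's reaction energy less the acetoxymethyl member's.

Between electronic energy and free energy the shifts in reaction energy are +17.3 kcal/mol for the acetoxymethyl member, +18.0 kcal/mol for the isopropyl member: the difference goes from -3.5 kcal/mol to -2.8 kcal/mol, a change of 0.7 kcal/mol.

For this class the count runs over 333 pairs, which draw on 229 reactions: the median sizes are 18.8 kcal/mol for the shift of a reaction energy and 0.5 kcal/mol for the change of a difference; in eight pairs out of ten the change stays at 1.1 kcal/mol or less; 217 pairs can be ranked in electronic energy, and in free energy the ranking is unchanged in 201, reversed in none and lost, as too close, in 16; this pair was itself counted.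

For a pair of the class that was not counted, the difference in electronic energy serves as the estimate in free energy, to within 1.1 kcal/mol eight times out of ten; the lower member stays the lower in 201 of 217 pairs that can be ranked; for a single reaction energy the median shift is 18.8 kcal/mol, two times the difference's 0.5 kcal/mol or more; what is measured is the change of the kind of energy, not the error of the harmonic treatment.

This pair: a change of 0.7 kcal/mol in the difference, within the 1.1 kcal/mol that covers eight pairs in ten; in electronic energy as in free energy, the lower reaction energy belongs to the isopropyl member.

How often such an estimate holds was counted on some computed cases of the class; for further cases it may hold less often.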